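`c1ccc([CH:9]=[N+:8]=[N-:4])cc1.FC(F)(F)[C:7]#[CH:3]`

Two bonds have to be made: C9-C7 forms between the benzylic carbon of `c1ccc([CH:9]=[N+:8]=[N-:4])cc1` and the alkyne carbon of `FC(F)(F)[C:7]#[CH:3]` that bears the trifluoromethyl group, and N4-C3 forms between the terminal nitrogen and the terminal alkyne carbon. As drawn, none of the existing bonds is broken outright. C9-N8 drops to a single bond, and C7-C3, drawn triple in the alkyne, stands as a double bond in the product. The product `FC(F)(F)[C:7]1=[CH:3][N:4]=[N:8][C@@H:9]1c1ccccc1` is a ring of five atoms as drawn, in which C9 carries the phenyl group and one hydrogen, C7 keeps the trifluoromethyl group, and N4 and N8 remain joined to each other. At the saddle point the reacting atoms C9, C7, C3, N4 and N8 form a ring of five atoms.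

The saddle point and the minima on both sides of it were optimised at B3LYP-D3(BJ)/def2-SVP in the gas phase. Every other level named below is a single point on those same geometries. How high is the barrier of this step? By how much does the number differ when another level is applied to the same set of structures? For the convention of all energies that come next, the level is B3LYP-D3(BJ)/def2-SVP in the gas phase and the energies are given in electronic energy, unless something else is named; a barrier is counted from the separated molecules.

The shifts are told one level at a time, beginning with the level whose name is closest to that of the geometry. Set against B3LYP-D3(BJ)/def2-SVP, B3LYP/def2-SVP//B3LYP-D3(BJ)/def2-SVP raises the barrier, counted from the separated molecules, by 7.5 kcal/mol, both in electronic energy in the gas phase. The next name brings two basis sets, taken in turn. Set against B3LYP-D3(BJ)/def2-SVP, M06-2X/6-311+G(d,p)//B3LYP-D3(BJ)/def2-SVP raises the barrier, counted from the separated molecules, by 2.8 kcal/mol, both in electronic energy in the gas phase. With the second basis set, set against B3LYP-D3(BJ)/def2-SVP, M06-2X/def2-TZVP//B3LYP-D3(BJ)/def2-SVP raises the barrier, counted from the separated molecules, by 5.6 kcal/mol, both in electronic energy in the gas phase. The last name is treated in the same way. Set against B3LYP-D3(BJ)/def2-SVP, ωB97X-D/6-311+G(d,p)//B3LYP-D3(BJ)/def2-SVP raises the barrier, counted from the separated molecules, by 4.0 kcal/mol, both in electronic energy in the gas phase. Again with the second basis set, set against B3LYP-D3(BJ)/def2-SVP, ωB97X-D/def2-TZVP//B3LYP-D3(BJ)/def2-SVP raises the barrier, counted from the separated molecules, by 6.5 kcal/mol, both in electronic energy in the gas phase.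

What, then, are the barriers themselves? In the same order of levels, the barrier in electronic energy above the separated molecules in the gas phase, always with the saddle point and the minima on both sides as optimised at B3LYP-D3(BJ)/def2-SVP, comes to 6.4 kcal/mol at B3LYP-D3(BJ)/def2-SVP, 13.9 kcal/mol at B3LYP/def2-SVP, 9.2 kcal/mol at M06-2X/6-311+G(d,p), 12.0 kcal/mol at M06-2X/def2-TZVP, 10.4 kcal/mol at ωB97X-D/6-311+G(d,p) and 13.0 kcal/mol at ωB97X-D/def2-TZVP.

What does the ring closure give back once both new bonds are in place? For the geometry's own level the computed result is a -54.5 kcal/mol reaction energy in electronic energy between the separate, relaxed molecules of the two sides at B3LYP-D3(BJ)/def2-SVP in the gas phase. The single point that comes next in the order yields a -47.4 kcal/mol reaction energy in electronic energy between the separate, relaxed molecules of the two sides at B3LYP/def2-SVP//B3LYP-D3(BJ)/def2-SVP in the gas phase. Then come a -55.3 kcal/mol reaction energy in electronic energy between the separate, relaxed molecules of the two sides at M06-2X/6-311+G(d,p)//B3LYP-D3(BJ)/def2-SVP in the gas phase and a -52.1 kcal/mol reaction energy in electronic energy between the separate, relaxed molecules of the two sides at M06-2X/def2-TZVP//B3LYP-D3(BJ)/def2-SVP in the gas phase. The remaining two single points give a -58.3 kcal/mol reaction energy in electronic energy between the separate, relaxed molecules of the two sides at ωB97X-D/6-311+G(d,p)//B3LYP-D3(BJ)/def2-SVP in the gas phase and a -55.7 kcal/mol reaction energy in electronic energy between the separate, relaxed molecules of the two sides at ωB97X-D/def2-TZVP//B3LYP-D3(BJ)/def2-SVP in the gas phase.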